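How high is the barrier when a trifluoromethyl radical adds to the methylene carbon of this ring-bound alkene? The reaction as drawn is `[CH2:1]=[C:5]1C(N(N(C)[C@H]1CC)c1ccccc1)=O.F[C:6](F)F>>[C:5]1(C(N(c2ccccc2)N(C)[C@H]1CC)=O)[CH2:1][C:6](F)(F)F`. The change drawn is an attack of a carbon radical at the methylene end of an alkene that bears a carbonyl group.

The substrate is a five-membered ring with two neighbouring nitrogen atoms, one bearing a methyl group and the other a phenyl group, plus a carbonyl group and a carbon bearing an ethyl group. Outside the ring sits the methylene group, C1, double-bonded to the ring carbon C5. C5 is bonded to the carbonyl carbon and to the carbon with the ethyl group. C1 carries only its two hydrogens, and the radical carbon C6 carries three fluorines.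

One new bond forms, C1-C6. Nothing breaks as drawn, and C1-C5 becomes single. In the product C5 is the radical centre, next to the carbonyl group.

Two questions are open. How far apart are C1 and C6 in the transition state? And how has C1-C5 changed there, set against the two sides of the step?

The double bond of the substrate appears as C1-C5 measuring 1.32 Å at the start of the path. The saddle point has C1-C6 at 2.50 Å at the saddle point and C1-C5 measuring 1.33 Å at the saddle point. The other side of the step shows C1-C6 at 1.51 Å at the product end of the path and C1-C5 measuring 1.48 Å at the product end.

Now the energy: what is the barrier, and where does the whole step lie? The source of both geometries and energies is OrbMol v2 (a neural network potential). Throughout, counting starts at the two partners' complex, with gas-phase electronic energy. The addition has a 1.1 kcal/mol barrier. For the whole step the computation gives a -43.3 kcal/mol reaction energy from one end of the path to the other. Just one starting arrangement and conformer of the partners was followed. The potential approximates ωB97M-V with def2-TZVPD.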